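How high is the barrier for this shift inside the anion, and what does its transition state look like, if all I have at the start is the drawing?

The forecaster could see the structures, the bonds that change, the level and the medium; it could see no number of the calculation. You are in the same position now, so let us stand where it stood and read the drawing: `CC(C)[C@@:7]([CH:8](C)C)([O-:6])[CH:1]=[O:4]>>CC(C)[C:7](=[O:6])[C@H:1]([CH:8](C)C)[O-:4]`.

Take the left side atom by atom. C7 carries the negatively charged oxygen O6, an isopropyl group attached through C8, a second isopropyl group, and the aldehyde carbon C1, which is double-bonded to O4. Now the right side. C7 is a ketone carbon, double-bonded to O6, and it keeps its other isopropyl group. C1 now carries C8, a hydrogen and the negatively charged O4. Comparing the two sides, C8-C1 forms and C7-C8 breaks, while O6-C7 rises to a double bond and C1-O4 drops to a single bond.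

The step drawn here, read from left to right, is an alpha-ketol rearrangement of an alkoxide, a carbon group passing from the carbinol carbon to the carbonyl carbon.

Where would somebody with only this drawing begin? The forecaster reasoned that O6 would be the electron source, with its lone pair pushing toward C7. It pictured C8 sliding from C7 onto C1 as O4 took up the electrons. It expected the breaking and the forming to be concerted, with C8 bridging C7 and C1.

What about the height of the barrier? The forecaster reasoned that a polar continuum should stabilise the negative charge spread over O6 and O4 at the transition state. It guessed the barrier from anionic rearrangements of this kind.

And the shape of the transition state? The forecaster reasoned that swapping an aldehyde for a ketone and a tertiary for a secondary alkoxide should bring a modest driving force. It concluded that the transition state should be close to symmetric and central along the path. It expected the forming C8-C1 to be slightly longer than the breaking C7-C8 at that point. It guessed a figure for each of the two lengths.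

Now let us go to the calculation and take one question at a time, beginning with the saddle point itself. The optimised structure comes with a single imaginary frequency of 247i cm-1, and the path runs in one stage. Of the stretching of the two forming and breaking bonds in the imaginary mode, C7-C8 makes up 52%.

Next, look at the bond that has to go, from where it starts to where it stands at the top of the path. The calculation has C7-C8 measuring 1.58 Å at the reactant end of the path and C7-C8 measuring 2.11 Å at the transition state. The forecast of 2.05 Å for C7-C8 is 0.06 Å shorter than the calculated value and counts as a hit.

The new bond is best read from its finished end back to the saddle point. The structures show C8-C1 measuring 1.58 Å at the product end of the path and C8-C1 measuring 2.24 Å at the transition state. The forecast of 2.15 Å for C8-C1 is 0.09 Å shorter than the calculated value and counts as a hit. C7-C8 at the transition state, 2.11 Å, is shorter than C8-C1, 2.24 Å.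

Lengths are one measure of a bond, and bond orders are another, so let us read those next. By bond order is meant the Wiberg bond order in the IAO basis, by charge the IAO charge, at B3LYP-D3(BJ)/ma-def2-SVP (with p functions on hydrogen). The two bonds that are made and broken show a C8-C1 bond order of 0.28 at the transition state and a C7-C8 bond order of 0.39. The two carbon-oxygen bonds show an O6-C7 bond order of 1.38 and a C1-O4 bond order of 1.52.

How far has each of the two carbon-carbon bonds come by then? C7-C8 has made 58% of its change in bond order, and C8-C1 has made 30% of its change in bond order. The two forming and breaking bonds have made 44% of their change in bond order on average. The blind forecast that the transition state would be central holds: this is a central transition state. At the transition state, C7-C8 is further along than C8-C1, with a synchronicity of 0.68 at the transition state. Along the path C8-C1 lags behind C7-C8.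

Then there are the three carbons of the shift, each read at both places on the path. The travelling carbon appears as C8 with a charge of -0.10 e at the reactant end of the path and C8 with a charge of -0.15 e at the transition state. The carbon it leaves appears as C7 with a charge of 0.21 e at the reactant end of the path and C7 with a charge of 0.27 e at the transition state. The carbon that receives it appears as C1 with a charge of 0.25 e at the reactant end of the path and C1 with a charge of 0.17 e at the transition state.

That leaves your question about the energies, and we need their convention in front of us before reading any of them. Energies are given in electronic energy at ωB97M-V/def2-TZVP//B3LYP-D3(BJ)/ma-def2-SVP (with p functions on hydrogen) in a conductor-like polarizable continuum model of water, unless something else is named, and a barrier is counted from the reactant at its lowest located minimum; the geometries were optimised in that medium too. The balance between the two sides of the step comes to a -5.2 kcal/mol reaction energy in electronic energy between the separate, relaxed molecules of the two sides at ωB97M-V/def2-TZVP//B3LYP-D3(BJ)/ma-def2-SVP (with p functions on hydrogen) in a conductor-like polarizable continuum model of water.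

Last comes the climb itself, read across the functionals. The barrier in electronic energy above the reactant at its lowest located minimum in a conductor-like polarizable continuum model of water, always with the saddle point and the minima on both sides as optimised at B3LYP-D3(BJ)/ma-def2-SVP (with p functions on hydrogen), comes to 13.3 kcal/mol at B3LYP-D3(BJ)/ma-def2-SVP (with p functions on hydrogen), 12.3 kcal/mol at B3LYP-D3(BJ)/def2-TZVP, 17.3 kcal/mol at M06-2X/def2-TZVP, 14.0 kcal/mol at PBE0-D3(BJ)/def2-TZVP and 18.3 kcal/mol at ωB97M-V/def2-TZVP. The blind forecast of 18.0 kcal/mol for the barrier in electronic energy above the reactant at its lowest located minimum at ωB97M-V/def2-TZVP//B3LYP-D3(BJ)/ma-def2-SVP (with p functions on hydrogen) in a conductor-like polarizable continuum model of water lies 0.3 kcal/mol under the calculated value and counts as a hit.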